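I start with what is drawn. The whole step is `CC[CH2:8][C:5][N:4](C)C>>CC/[CH:8]=[CH:5]\[N:4](C)C`. On the left, C5 has two neighbours only: N4, which carries two methyl groups, and C8. C8 carries an ethyl group and two hydrogens, and one of those hydrogens is H8. On the right, the former H8 is bonded to C5. So H8-C8 breaks and H8-C5 forms. C8-C5 rises to a double bond. As drawn, from left to right, this step is a 1,2-shift of hydrogen in a singlet carbene.

What is open? How high is the climb to the saddle point? How many numbers can I quote for that one saddle point? From where do I count? I take these in turn, and I fix my convention now. Barriers are counted from the reactant at its lowest located minimum; unless something else is named they are given in electronic energy, in the gas phase, at ωB97M-V/def2-TZVP//B3LYP-D3(BJ)/def2-SVP. For this saddle point, the calculation gives a 34.0 kcal/mol barrier in electronic energy above the reactant at its lowest located minimum at ωB97M-V/def2-TZVP//B3LYP-D3(BJ)/def2-SVP in the gas phase. That is my base number.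

Now I go through the kinds of energy, one at a time. Zero-point energy comes next, and with it I write down a 31.6 kcal/mol barrier in electronic energy with zero-point energy above the reactant at its lowest located minimum at ωB97M-V/def2-TZVP//B3LYP-D3(BJ)/def2-SVP in the gas phase.

Enthalpy is the next kind. The enthalpy of activation is the heat content of the saddle point minus that of the reactant, with zero-point and thermal energy included. Here the calculation has a 31.4 kcal/mol barrier in enthalpy above the reactant at its lowest located minimum at ωB97M-V/def2-TZVP//B3LYP-D3(BJ)/def2-SVP in the gas phase.

Then I turn to free energy. The plain treatment carries a 32.2 kcal/mol barrier in free energy (harmonic, 1 atm) above the reactant at its lowest located minimum at ωB97M-V/def2-TZVP//B3LYP-D3(BJ)/def2-SVP in the gas phase. Next I treat the low modes differently, and I note a 31.7 kcal/mol barrier in free energy (low modes after Grimme, 1 atm) above the reactant at its lowest located minimum at ωB97M-V/def2-TZVP//B3LYP-D3(BJ)/def2-SVP in the gas phase.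

The standard state remains. For the harmonic treatment I have a 32.2 kcal/mol barrier in free energy (harmonic, 1 M) above the reactant at its lowest located minimum at ωB97M-V/def2-TZVP//B3LYP-D3(BJ)/def2-SVP in the gas phase. For the Grimme treatment I have a 31.7 kcal/mol barrier in free energy (low modes after Grimme, 1 M) above the reactant at its lowest located minimum at ωB97M-V/def2-TZVP//B3LYP-D3(BJ)/def2-SVP in the gas phase.

Now the starting point. One molecule reacts here, and the path begins at a minimum of its own. Counting from that point, I get a 26.7 kcal/mol barrier in electronic energy above the minimum at the reactant end of the path at ωB97M-V/def2-TZVP//B3LYP-D3(BJ)/def2-SVP in the gas phase.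

Where does the step lead? I go on to the product end.

The step has a reaction energy in electronic energy between the minima at the two ends of the path at ωB97M-V/def2-TZVP//B3LYP-D3(BJ)/def2-SVP in the gas phase that comes to -33.4 kcal/mol.

The path also shows a reaction energy in electronic energy between the minima at the two ends of the path at B3LYP-D3(BJ)/def2-SVP in the gas phase that comes to -37.0 kcal/mol.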